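`COC(=O)[C:8]1=[C:2](C(C)C)[N:6](C)[C:5](=[O:10])[C:4]1=[O:3]>>COC(=O)[C:8](/[C:2](C(C)C)=[N:6]/C)=[C:4]=[O:3].[C-:5]#[O+:10]`

`COC(=O)[C:8]1=[C:2](C(F)(F)F)[N:6](C)[C:5](=[O:10])[C:4]1=O>>COC(=O)[C:8](/[C:2](C(F)(F)F)=[N:6]/C)=[C:4]=O.[C-:5]#[O+:10]`

The two reactions shown share their class: either one, taken from left to right as drawn, is a loss of carbon monoxide from a pyrrole-2,3-dione to an imidoylketene.

Both the isopropyl member and the trifluoromethyl member start from one molecule built on a five-membered ring with one nitrogen in it. In each, the ring is made of C8, C2, N6, C5 and C4, with C5 and C4 as neighbouring carbonyl carbons, a methyl group on N6 and a methyl ester on C8. On the right-hand side of each stand two molecules: an open-chain ketene and carbon monoxide. Reading across, the ring is gone: N6-C5 breaks and C5-C4 breaks. C5 and its oxygen O10 make up the carbon monoxide, and C5-O10, drawn double on the left-hand side, is drawn triple on the right-hand side, with formal charges on C5 and O10. In the open chain, N6-C2 rises to a double bond and C4-C8 rises to a double bond, which gives the ketene end at C4, while C8-C2 drops to a single bond. The one group that is changed stands on C2: isopropyl in the isopropyl member, trifluoromethyl in the trifluoromethyl member. On the left-hand side it sits on a ring carbon bonded to N6 and C8, and N6 is one end of a bond that breaks. On the right-hand side it sits on that same atom, now the imine carbon of the chain.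

Reaction energies are ranked with their signs, the more negative being the lower, and not ranked at 1.0 kcal/mol or less apart; the level B3LYP-D3(BJ)/def2-SVP and the gas phase are common to the four reaction energies; both reaction energies are defined alike: the difference between the separate, relaxed molecules of the two sides, with the left-hand side subtracted; the same structures, optimised at B3LYP-D3(BJ)/def2-SVP, are used for both kinds of energy, and the harmonic frequencies come from that level; in the free energies the temperature is 298.15 K and each molecule is an ideal gas at 1 atm; one molecule ends as two in both reactions: translation and rotation are gained at the cost of vibration, a gain of entropy that the free energy counts and the electronic energy does not.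

In electronic energy, 42.4 kcal/mol is computed as the reaction energy of the isopropyl member, 35.2 kcal/mol as that of the trifluoromethyl member: a difference of 7.2 kcal/mol, and the trifluoromethyl member lies lower.

For the reaction energy in free energy the calculation returns 25.5 kcal/mol for the isopropyl member and 19.2 kcal/mol for the trifluoromethyl member; the two differ by 6.3 kcal/mol, with the trifluoromethyl member the lower.

On paper, the trifluoromethyl member's reaction forwards and the isopropyl member's backwards add up to an exchange, whose energy is the trifluoromethyl member's reaction energy less the isopropyl member's.

As the kind of energy changes, the isopropyl member's reaction energy shifts by -16.9 kcal/mol, the trifluoromethyl member's by -16.0 kcal/mol; the difference was -7.2 kcal/mol and becomes -6.3 kcal/mol: a change of 0.9 kcal/mol.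

For 252 counted pairs from 158 reactions of the class, 0.4 kcal/mol is the median size of a difference's change, 16.5 kcal/mol that of a reaction energy's shift; in eight pairs out of ten the change is 0.9 kcal/mol or less; of 196 pairs with a lower member in electronic energy, that member is still the lower in free energy in 190, the other one in none, and the call is too close in 6; this pair was itself counted for the class.

If a pair is a new one of this class, the difference in free energy can be put equal to the one in electronic energy, a rule that is off by 0.9 kcal/mol or less eight times out of ten; of the 196 ranked pairs the ranking survives in 190; single reaction energies are shifted at least twice as much, 16.5 kcal/mol against 0.4 kcal/mol in the median; what is measured is the change of the kind of energy, not the error of the harmonic treatment.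

Carried over unchanged, this pair's difference would be off by 0.9 kcal/mol, within the 0.9 kcal/mol allowed; the trifluoromethyl member stays the lower member, in electronic energy and in free energy.

How often such an estimate holds was counted on some computed cases of the class; for further cases it may hold less often.

The electronic reaction energies are better taken from ωB97M-V/def2-TZVP, which on the same geometries gives +31.5 kcal/mol for the isopropyl member and +24.4 kcal/mol for the trifluoromethyl member.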